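`COC(=O)[c:8]1[cH:1][cH:3]oc(=O)[cH:9]1.OC[C:4]#[CH:7]`

Student: Which bonds have to be made and broken between C9, C7, C3 and C4 in `COC(=O)[c:8]1[cH:1][cH:3]oc(=O)[cH:9]1.OC[C:4]#[CH:7]>>COC(=O)[C:8]1=[CH:1][C@@H:3]2OC(=O)[C@H:9]1[CH:7]=[C:4]2CO`?

Tutor: The answer can be read from the two sides of that drawing.

As drawn, from left to right, this step is a Diels-Alder reaction of a 2-pyrone with an alkyne.

Two bonds form, C9-C7 and C3-C4, and no bond breaks. The other changes are shifts between single, double and triple bonds: C9-C8 and C1-C3 each drop to a single bond, C8-C1 rises to a double bond, and C7-C4 drops from a triple bond to a double bond.

The left side holds two molecules. One is the pyrone, a six-membered ring of five carbons and one oxygen, with a methyl ester group on C8. Its end carbons in this step are C9, which stands next to the ring carbonyl, and C3, which stands next to the ring oxygen. The other molecule is a terminal alkyne: C7 carries a hydrogen and C4 carries a hydroxymethyl group.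

The new bonds pair these ends in one particular way. The terminal carbon C7 joins C9, and C4, with its hydroxymethyl group, joins C3. In the product, C3 and C9 are saturated carbons, each with one hydrogen and each drawn with a defined configuration.

The right side holds one molecule, a bicyclic lactone. Its new carbocycle has six members and two double bonds, and a bridge of one oxygen and one carbonyl carbon spans that ring.

The two reaction energies told here are taken between the separate, relaxed molecules of the two sides, as the product side's energy less the reactant side's; the level is B3LYP-D3(BJ)/def2-SVP in the gas phase, for geometries and harmonic frequencies too; the class is one in which two molecules become one. For this step the calculation gives a reaction energy of -41.9 kcal/mol in electronic energy and of -37.3 kcal/mol with zero-point energy: its correction is +4.6 kcal/mol. The correction is a change in zero-point energy, the energy that every vibration keeps even at absolute zero: one molecule made from two has more vibrations than the two had together. Across all classes, over 22,029 computed steps in which two molecules become one (none larger than 28 non-hydrogen atoms), the median of the corrections is +4.5 kcal/mol and four in five fall between +3.4 kcal/mol and +5.6 kcal/mol; so a step of no known class is estimated by its electronic reaction energy plus 4.5 kcal/mol, with 1.1 kcal/mol as the margin. That count is mostly of cycloadditions, though, and a whole class of any kind can lie outside its margin. Among 389 counted steps of this class the median correction is +4.1 kcal/mol; +3.7 kcal/mol to +4.6 kcal/mol holds four in five; this step lies at the upper end of that range. The finer rule puts the reaction energy with zero-point energy of a further step of the class at its electronic reaction energy plus 4.1 kcal/mol, margin 0.5 kcal/mol (how far that range reaches from its median); what the margin covers is the correction's spread, not the error of a reaction energy. Here the rule by the count of molecules yields -37.4 kcal/mol and the calculation -37.3 kcal/mol: a gap of 0.1 kcal/mol, inside that rule's margin of 1.1 kcal/mol. The class's rule yields -41.9 kcal/mol plus 4.1 kcal/mol, that is -37.8 kcal/mol, and leaves 0.5 kcal/mol to the computed -37.3 kcal/mol: inside the class's margin of 0.5 kcal/mol; here the coarser rule comes nearer.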